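`C/[N+:8]([CH2-:4])=[CH:9]\C#N.FC(F)(F)[C:7]#[CH:2]>>C[N:8]1[CH2:4][C:7](C(F)(F)F)=[CH:2][C@H:9]1C#N`

`C/[N+:8]([CH2-:4])=[CH:9]\C#N.CCO[C:7]#[CH:2]>>CCO[C:7]1=[CH:2][C@H:9](C#N)[N:8](C)[CH2:4]1`

The pair shown is made of two reactions of a single class: from left to right as drawn, a 1,3-dipolar cycloaddition of an azomethine ylide to an alkyne each time.

The single change between the two reactions is the group on C7: the trifluoromethyl member carries a trifluoromethyl group there, the ethoxy member an ethoxy group, bound to C7 through its oxygen. On the left-hand side of each reaction stand two molecules. One is the azomethine ylide, the same in both members, with a negative formal charge on the methylene carbon C4, a positive formal charge on N8 and a cyano group on C9. The other is a terminal alkyne, whose triple bond joins C7 to C2, with a hydrogen on C2. On the right-hand side stands one molecule, a five-membered ring containing one nitrogen. Two bonds are new in both members: C9-C2 forms and C4-C7 forms. None breaks. C2-C7, a triple bond on the left, is a double bond on the right; the double bond at N8 is a single bond there, and the formal charges are gone. The changed group sits directly on C7, an atom whose bonds change, on both sides: on the left on an alkyne carbon, on the right on a ring carbon that holds the new bond to C4 and the double bond to C2.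

Lower means more negative or less positive, and a lower member is named only where the two differ by more than 1.0 kcal/mol; the structures of reactants and products were optimised once, at B3LYP-D3(BJ)/def2-SVP, and their harmonic frequencies come from that level too; a reaction energy is, for both members, the difference between the separate, relaxed molecules of the two sides, left-hand side subtracted from right-hand side; the four reaction energies are computed at B3LYP-D3(BJ)/def2-SVP for the gas phase; in the free energies the temperature is 298.15 K and each molecule is an ideal gas at 1 atm; a product that is one molecule has less free motion than the two reactants had, and only the free energy counts that loss of entropy. The trifluoromethyl member has a reaction energy of -79.6 kcal/mol in electronic energy, the ethoxy member one of -83.4 kcal/mol; the ethoxy member's reaction energy is the lower of the two, by 3.8 kcal/mol. The reaction energies in free energy are -62.3 kcal/mol (the trifluoromethyl member) and -65.1 kcal/mol (the ethoxy member); the difference comes to 2.8 kcal/mol, and the lower value belongs to the ethoxy member. Run the ethoxy member's reaction forwards and the trifluoromethyl member's backwards, on paper: the energy of that exchange is the ethoxy member's reaction energy less the trifluoromethyl member's. From electronic energy to free energy, +17.3 kcal/mol is the shift of the trifluoromethyl member's reaction energy and +18.3 kcal/mol that of the ethoxy member's; the difference was -3.8 kcal/mol and becomes -2.8 kcal/mol: a change of 1.0 kcal/mol. Within the class (545 counted pairs from 374 reactions), one reaction energy shifts by 17.7 kcal/mol and a pair's difference by 0.7 kcal/mol (median sizes); in eight pairs out of ten the difference changes by 1.6 kcal/mol at most; a lower member is named in electronic energy in 468 pairs; in free energy that member stays lower in 429, gives way in none, and the call is too close in 39; this pair was itself counted. Given a further pair from this class, the difference in electronic energy is kept as the estimate in free energy, with 1.6 kcal/mol either way covering eight cases out of ten; the lower member stays the lower in 429 of 468 pairs that can be ranked; one reaction energy alone shifts by 17.7 kcal/mol in the median, at least double the 0.7 kcal/mol of a difference; what is measured is the change of the kind of energy, not the error of the harmonic treatment. For this pair the rule is off by 1.0 kcal/mol, a miss within the 1.6 kcal/mol that covers eight pairs in ten; the ethoxy member stays the lower member, in electronic energy and in free energy.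

How often such an estimate holds was counted on some computed cases of the class; for further cases it may hold less often.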